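The bonds to make and break are read from the labels in this reaction: `C[O:2][CH2:5][C@@H:1](C)[OH:8]>>C[O:2][C@@H:1](C)[CH2:5][OH:8]`. This step is classed by the bonds that change in it: two carbon-oxygen bonds form and two carbon-oxygen bonds break; the other members are steps that start from one molecule, taken from two public data sets and computed anew, that share this pattern. In the steps of one class the same bonds change and the same ones share an atom; the members have at most 9 non-hydrogen atoms. The bonds to make are C1-O2 and C5-O8, and the bonds to break are C1-O8 and C5-O2. The starting molecule is an open chain of three carbons that carries two oxygens and has no ring. C5 is a methylene carbon with two hydrogens, and it bears O2, the ether oxygen, which is capped by a methyl group. C1 is the directly bonded neighbour of C5 and a stereocentre: it bears one hydrogen, a methyl group and O8. O8 is the oxygen of a secondary alcohol and carries the hydroxyl hydrogen. All four reacting atoms are neutral as drawn. At the saddle point, C1, O2, C5 and O8 make up a ring of four atoms. The product is a primary alcohol and a methyl ether: the new C1-O2 bond puts the methoxy group on the secondary carbon C1, and the new C5-O8 bond puts the hydroxyl group on the methylene carbon C5. B3LYP-D3(BJ)/def2-SVP for energies, geometries and harmonic frequencies alike, an ideal gas at 298.15 K and 1 atm; in this class one molecule passes through the saddle point, and barriers count from the minimum at the reactant end of the path. A Gibbs free energy of activation adds to the electronic barrier the changes in zero-point energy, thermal enthalpy and, times minus the temperature, entropy. A correction of -3.7 kcal/mol leads from this step's barrier of 87.0 kcal/mol in electronic energy to 83.3 kcal/mol in free energy. By itself the entropy term is -0.4 kcal/mol: on one molecule's way to the saddle point, translation and nearly all rotation stay as they were. Over 127 counted steps of the class: a median correction of -3.5 kcal/mol, -4.9 kcal/mol to -2.6 kcal/mol for four in five; this step's correction lies inside that range. An estimate for a further step of the class: its electronic barrier with 3.5 kcal/mol taken off, give or take 1.4 kcal/mol; at least four counted steps in five bear that out. The rule's answer for this step is 83.5 kcal/mol, the calculated barrier 83.3 kcal/mol; they part by 0.2 kcal/mol: inside the margin.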